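Which pair of carbon-carbon bonds does this bridged ring give up when it falls apart? We put the molecule on the board, `O=[N+]([O-])c1cccc([C:9]2=[CH:2][C@H:3]3O[C@@H:6]2[CH:1]=[CH:5]3)c1`, and we read it slowly. The drawing holds a six-membered carbon ring spanned by one oxygen atom. Two bridgehead carbons, C3 and C6, each carry that oxygen, and each bears one hydrogen. Two links of two carbons each run between them. One link is C2 and C9, joined by a double bond, with the nitrophenyl ring on C9 and a hydrogen on C2. The other link is C1 and C5, also joined by a double bond, with a hydrogen on each carbon. The nitro group stands meta to the bicycle on the benzene ring, and none of its bonds changes on either path.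

The oxygen bridge stays in place on both paths. What can leave is one of the two links, and that is our fork.

On path 2 the substituted link leaves. C3-C2 and C6-C9 break. C9 and C2 depart as an alkyne, still carrying the nitrophenyl ring, and C3, C5, C1 and C6 close up around the oxygen as furan. We write the whole change as `O=[N+]([O-])c1cccc([C:9]2=[CH:2][C@H:3]3O[C@@H:6]2[CH:1]=[CH:5]3)c1>>O=[N+]([O-])c1cccc([C:9]#[CH:2])c1.o1[cH:3][cH:5][cH:1][cH:6]1`.

On path 1 the unsubstituted link leaves. C3-C5 and C6-C1 break. C1 and C5 depart as acetylene, and now the furan is built from C3, C2, C9 and C6, with the nitrophenyl ring still on C9. We write this one as `O=[N+]([O-])c1cccc([C:9]2=[CH:2][C@H:3]3O[C@@H:6]2[CH:1]=[CH:5]3)c1>>O=[N+]([O-])c1cccc(-[c:9]2[cH:2][cH:3]o[cH:6]2)c1.[CH:5]#[CH:1]`.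

Two bonds break on each path, and each path has one transition state for us to visit. We follow the breaking bonds by length and by bond order, and by bond order is meant the Wiberg bond order in the IAO basis, at B3LYP-D3(BJ)/def2-SVP. Three questions go on the board. Do the two bonds of a pair go evenly? How high does each saddle point stand? And what tells the two saddle points apart?

We follow path 2 to its saddle point, where the optimised structure has C3-C2 at 1.93 Å and C6-C9 at 2.40 Å at the transition state of path 2. In bond order, C3-C2 has made 47% of its change in bond order, and C6-C9 has made 71% of its change in bond order.

Now we do the same for path 1, with its own pair of bonds. Its saddle point has C3-C5 at 2.23 Å and C6-C1 at 2.09 Å at the transition state of path 1. In bond order, C3-C5 has made 63% of its change in bond order, and C6-C1 has made 57% of its change in bond order.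

Next comes the height of these two structures. Barriers are counted from the reactant at its lowest located minimum; unless something else is named they are given in electronic energy, in the gas phase, at ωB97M-V/def2-TZVP//B3LYP-D3(BJ)/def2-SVP. Path 2 and path 1 start from the one structure on the board, and the barrier in electronic energy above the reactant at its lowest located minimum at ωB97M-V/def2-TZVP//B3LYP-D3(BJ)/def2-SVP in the gas phase on path 2, 41.6 kcal/mol, and that on path 1, 41.5 kcal/mol, are about the same.

Where do the two paths stand against each other? The barrier in electronic energy above the reactant at its lowest located minimum at ωB97M-V/def2-TZVP//B3LYP-D3(BJ)/def2-SVP in the gas phase of path 1 and that of path 2 lie 0.1 kcal/mol apart, which counts as about the same. Path 1 and path 2 lie too close to name a winner.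

What tells the saddle points apart, then? We take the pairs of bonds one at a time. Within path 2, C3-C2 at the transition state of path 2, 1.93 Å, is shorter than C6-C9, 2.40 Å. In terms of progress on that path, at the transition state of path 2, C6-C9 is further along than C3-C2. Turning to the other pair, C3-C5 at the transition state of path 1, 2.23 Å, is longer than C6-C1, 2.09 Å.

Where does each saddle point stand between its two ends? The transition state is central in both paths.

Now we compare the two product sides, alkyne with furan on one hand and acetylene with the substituted furan on the other. The reaction energy in electronic energy between the separate, relaxed molecules of the two sides at ωB97M-V/def2-TZVP//B3LYP-D3(BJ)/def2-SVP in the gas phase on path 2, 15.0 kcal/mol, is lower than that on path 1, 16.4 kcal/mol.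

The last entry on the board is the pair of barriers at the level of the geometries. The barrier in electronic energy above the reactant at its lowest located minimum at B3LYP-D3(BJ)/def2-SVP in the gas phase on path 2, 34.9 kcal/mol, is lower than that on path 1, 36.8 kcal/mol.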